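Student: Which bonds change in this step, and what can its barrier tell me about a further step of the same class?

Tutor: Start with what the drawing puts at the reacting atoms: `C/[CH:6]=[CH:2]/[CH:1]=[CH:4]\[C:9](Cc1ccccc1)=[C:8]=O>>C[C@H:6]1[CH:2]=[CH:1][CH:4]=[C:9](Cc2ccccc2)[C:8]1=O`. The step drawn here, read from left to right, is a six-electron ring closure of a dienylketene to a cyclohexa-2,4-dienone.

The reactant is one open chain. At one end, C6 carries a methyl group and a hydrogen and is joined to C2 by a double bond. At the other end stands the ketene unit: C8 holds the oxygen through a double bond and is joined to C9 by another double bond, and C9 carries a benzyl group. Between these ends lie C2, C1 and C4, with a single bond from C2 to C1, a double bond from C1 to C4, and a single bond from C4 to C9. The double bond from C1 to C4 is drawn cis, with C2 and C9 on the same side of it.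

One bond forms, C8-C6, and it closes the product's six-membered ring of C6, C2, C1, C4, C9 and C8. C2-C6 drops to a single bond. C1-C2 rises to a double bond. C4-C1 drops to a single bond. C9-C4 rises to a double bond. C8-C9 drops to a single bond. In the product, C8 is a ketone carbon bonded to C6 and C9, and C6 is a stereocentre bearing the methyl group, a hydrogen, C2 and C8, drawn in one configuration.

The level is B3LYP-D3(BJ)/def2-SVP throughout, and the kind of energy is electronic; every structure stays as optimised in the gas phase; a solvent model changes the energy alone; each barrier stands above the minimum at the reactant end of the path. This step's barrier stands at 5.4 kcal/mol in the gas phase and at 5.2 kcal/mol in a conductor-like polarizable continuum model of acetonitrile, a shift of -0.2 kcal/mol with the change of medium. Across the 67 steps counted in this class, the shifts centre on a median of -0.4 kcal/mol, with eight of ten inside -0.5 kcal/mol to -0.1 kcal/mol; this step, itself counted, lies within that span. With a further step of the class in view, the estimate of the barrier in the conductor-like model of acetonitrile is the value in the gas phase less 0.4 kcal/mol; that estimate has a margin of 0.3 kcal/mol, the span's greatest distance from the median; the margin is as wide as the shift scatters in the class and says nothing of a model's accuracy; more than half of the median shift is margin here (0.3 kcal/mol of 0.4 kcal/mol): the direction carries to a further step, the size much less so. For the step at hand, 5.4 kcal/mol less 0.4 kcal/mol gives 5.0 kcal/mol, while the conductor-like model of acetonitrile gives 5.2 kcal/mol, and that leaves 0.2 kcal/mol, inside the margin; with nothing taken off the gap would be the same, 0.2 kcal/mol.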